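`CC(=O)c1ccc(/[C:2](=[CH:1]/[C:5](C)=[O:6])[CH3:9])cc1>>CC(=O)c1ccc([C:2](/[CH:1]=[C:5](/C)[OH:6])=[CH2:9])cc1`

`CO/[C:2]([CH3:9])=[CH:1]/[C:5](C)=[O:6]>>CO[C:2](=[CH2:9])/[CH:1]=[C:5](/C)[OH:6]`

As drawn, from left to right, either reaction is a [1,5] sigmatropic shift of hydrogen from a methyl group, cis to the carbonyl group, to the oxygen of an enone or enal, giving a dienol.

One group separates the two structures: C2 carries a 4-acetylphenyl group in the 4-acetylphenyl member and a methoxy group in the methoxy member. The reacting chain is common to both. Each reactant is an enone in which C5 is the carbonyl carbon, with O6 doubly bonded to it and a methyl group attached. C5 is joined to C1, a vinylic carbon bearing one hydrogen, and C1 is doubly bonded to C2. C2 also holds the methyl carbon C9, which carries H9 among its three hydrogens. In the 4-acetylphenyl member, the group on C2 is a benzene ring joined through one ring carbon, with an acetyl group on the ring carbon opposite; that acetyl group takes no part in the bond changes as drawn. In the methoxy member, the oxygen of the methoxy group is bonded directly to C2. In both reactions H9-O6 forms and H9-C9 breaks. C9-C2 rises to a double bond and C1-C5 rises to a double bond, while C2-C1 drops to a single bond and C5-O6 drops to a single bond. The varied group thus stands on C2, next to C9, the carbon from which H9 departs. The products are dienols, with C9 a terminal methylene carbon and O6 a hydroxyl oxygen, and each keeps its varied group on C2.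

One set of geometries, from B3LYP-D3(BJ)/def2-SVP, serves both kinds of energy, and the harmonic frequencies come from there too; a barrier means, for both members, the height above the reactant at its lowest located minimum; which barrier is the lower is said only for gaps over 1.0 kcal/mol; all barriers here come from one level, B3LYP-D3(BJ)/def2-SVP, in the gas phase; a free energy here means 298.15 K and an ideal gas at 1 atm for every molecule.

The 4-acetylphenyl member comes to a barrier of 26.4 kcal/mol in electronic energy, the methoxy member to one of 27.3 kcal/mol; with 0.9 kcal/mol between the two, the barriers are too close to call.

The barriers in free energy are 24.8 kcal/mol for the 4-acetylphenyl member and 25.9 kcal/mol for the methoxy member: the 4-acetylphenyl member has the lower barrier, by 1.1 kcal/mol.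

Going from electronic energy to free energy, the barrier of the 4-acetylphenyl member moves by -1.6 kcal/mol, that of the methoxy member by -1.4 kcal/mol; the gap between the two, counted as the methoxy member's barrier less the 4-acetylphenyl member's, changes from +0.9 kcal/mol to +1.1 kcal/mol, by 0.2 kcal/mol.

For the 75 pairs counted in this class, which 67 reactions make up, barriers move by 1.5 kcal/mol in the median, gaps by 0.3 kcal/mol, each taken without its sign; in eight of ten pairs the gap moves by 0.6 kcal/mol at most; the order that is called in electronic energy, in 28 pairs, stands in free energy in 22, is turned round in none and is too close to call in 6; this pair is one of those counted.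

With a further pair of the class in view, carry the gap over from electronic energy to free energy unchanged and allow 0.6 kcal/mol, which covers eight cases of ten; the barriers themselves move at least twice as far: 1.5 kcal/mol in the median against 0.3 kcal/mol; how true the harmonic treatment is lies outside these numbers.

This pair's own move of the gap, 0.2 kcal/mol, lies within the 0.6 kcal/mol that covers eight cases of ten; too close to call in electronic energy, the pair's order is called in free energy: the 4-acetylphenyl member has the lower barrier.

How often such an estimate holds was counted on some computed cases of the class; for further cases it may hold less often.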